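Start with the groups at the reacting atoms, as drawn: `C[C:6](=[S:5])[O:4][c:9]1ccccc1-c1cccc(Cl)c1>>C[C:6]([S:5][c:9]1ccccc1-c1cccc(Cl)c1)=[O:4]`. As drawn, from left to right, this step is a 1,3 shift of an aryl group from oxygen to sulfur in O-aryl thiono compounds.

The molecule on the left is a thiono ester of acetic acid. Its central carbon, C6, carries a methyl group, a double bond to sulfur S5 and a single bond to oxygen O4. S5 has C6 as its one partner. O4 has two partners: C6 and C9, a carbon of a benzene ring. C9 carries no hydrogen; its three partners are O4 and its two ring neighbours. One of those neighbours bears a hydrogen, and the other carries a second benzene ring through a single bond between the rings. That second ring has one chlorine, meta to the bond joining the rings.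

The molecule on the right is a thiol ester of acetic acid: an acetyl group sits on sulfur S5, and S5 is bonded to ring carbon C9. O4 now has C6 as its one partner. Left and right contain the same atoms, so the two molecules are isomers.

On the product side, C9-S5 is the new bond. C9-O4 breaks, and C9 passes from O4 to S5. O4-C6 rises to a double bond, and C6-S5 drops to a single bond. Read along the chain on the left, the atoms run C9, O4, C6, S5; on the right they run C9, S5, C6, O4.

Each reaction energy is taken between the reactant and the product, each at its lowest located minimum; the energies are electronic, in the gas phase; the geometries come from B3LYP-D3(BJ)/def2-SVP and stay the same at both levels. This step's reaction energy reads -9.3 kcal/mol at M06-2X/def2-TZVP and -10.9 kcal/mol at ωB97M-V/def2-TZVP; the shift is -1.6 kcal/mol. Among the 253 steps counted for this class, the shift has its median at -1.2 kcal/mol; -1.5 kcal/mol to -1.1 kcal/mol holds eight of ten; among those counted, this step lies under that span. For a further step of this class, the class's rule gives that step's reaction energy at ωB97M-V/def2-TZVP as the one at M06-2X/def2-TZVP less 1.2 kcal/mol, with a margin of 0.3 kcal/mol (how far that span reaches from its median); that margin is on the change of level alone. For this step the rule yields -9.3 kcal/mol less 1.2 kcal/mol, that is -10.5 kcal/mol, against -10.9 kcal/mol at ωB97M-V/def2-TZVP; the two values lie 0.4 kcal/mol apart, outside the margin; the rule aside, 1.6 kcal/mol separates the value at M06-2X/def2-TZVP from the value at ωB97M-V/def2-TZVP.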